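Take the step as drawn: `CN(C)C(=O)[C:13]1=[CH:5][CH2:6][CH2:4][CH:3]=[CH:9]1.Cl[C:7]#[CH:1]>>CN(C)C(=O)[c:13]1[cH:5][cH:6][cH:4][cH:3][cH:9]1.Cl[CH:7]=[CH2:1]`. What sits on or next to the reacting atoms? In the six-membered ring, C6 and C4 are neighbours, and each bears two hydrogens. The dimethylamide group stands on C13, which bears no hydrogen. C13 is bonded to C5, and C5 to C6. C3 is the other ring neighbour of C4. In the second molecule, chlorine sits on C7, and C1 carries one hydrogen.

Which bonds must change? Two bonds form, H6-C1 and H4-C7, and two break, H6-C6 and C4-H4. So H6 ends up on the carbon without chlorine, and H4 on the carbon that bears it. As drawn, from left to right, this step is a transfer of two hydrogens from a cyclohexadiene to an alkyne, drawn as one step.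

A careful reader asks three things of any barrier. Where was the saddle point found? How high does it stand there? What do other levels give for that same saddle point? The saddle point and the minima on both sides were optimised at B3LYP-D3(BJ)/def2-SVP, and each other level is a single point on those geometries. The level is B3LYP-D3(BJ)/def2-SVP in the gas phase, the energies are given in electronic energy and a barrier is counted from the separated molecules, unless something else is named. On that footing, the calculation arrives at a barrier of 21.4 kcal/mol above the separated molecules, in electronic energy at B3LYP-D3(BJ)/def2-SVP in the gas phase.

What do the single points say? The first of them comes out as a barrier of 32.3 kcal/mol above the separated molecules, in electronic energy at ωB97M-V/def2-TZVP//B3LYP-D3(BJ)/def2-SVP in the gas phase. The second stands at a barrier of 29.3 kcal/mol above the separated molecules, in electronic energy at ωB97X-D/6-311+G(d,p)//B3LYP-D3(BJ)/def2-SVP in the gas phase.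

The barrier leaves a separate question open: what lies between the two sides of the step? The geometry's own level has a reaction energy that comes to -61.1 kcal/mol between the separate, relaxed molecules of the two sides, in electronic energy at B3LYP-D3(BJ)/def2-SVP in the gas phase. The first single point yields a reaction energy that comes to -56.9 kcal/mol between the separate, relaxed molecules of the two sides, in electronic energy at ωB97M-V/def2-TZVP//B3LYP-D3(BJ)/def2-SVP in the gas phase. The second yields a reaction energy that comes to -58.9 kcal/mol between the separate, relaxed molecules of the two sides, in electronic energy at ωB97X-D/6-311+G(d,p)//B3LYP-D3(BJ)/def2-SVP in the gas phase.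

Now the barriers once more, each level held against the level of the geometry. What separates the first pair? Set against B3LYP-D3(BJ)/def2-SVP, ωB97M-V/def2-TZVP//B3LYP-D3(BJ)/def2-SVP raises the barrier, counted from the separated molecules, by 10.9 kcal/mol; both barriers are in electronic energy in the gas phase. And the second pair? Set against B3LYP-D3(BJ)/def2-SVP, ωB97X-D/6-311+G(d,p)//B3LYP-D3(BJ)/def2-SVP raises the barrier, counted from the separated molecules, by 7.9 kcal/mol; both barriers are in electronic energy in the gas phase.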